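Two bonds have to break in `COC(=O)CC[c:4]1[n:3][n:2][n:8](C)[n:1]1>>COC(=O)CC[C:4]#[N+:1][N-:8]C.[N:3]#[N:2]`: C4-N3 and N8-N2.

The step drawn here, read from left to right, is a loss of dinitrogen from a 2-substituted tetrazole to a nitrile imine.

What is the molecule on the left? It is a ring of five atoms, one carbon and four nitrogens, with two side groups. Around the ring, C4 is joined to N3, N3 to N2, N2 to N8, N8 to N1, and N1 back to C4. N8 carries a methyl group. C4 carries a chain of two methylene groups that ends in a methyl ester group.

What stands on the right? There are two separate molecules. One is dinitrogen, `[N:3]#[N:2]`, made up of N2 and N3. The other is `C[N-:8][N+:1]#[C:4]CCC(=O)OC`, an open chain in which C4, N1 and N8 stand in a row. Its ester chain is on C4 and its methyl group is on N8. N1 bears a formal positive charge and N8 a formal negative charge.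

Does the product side have a new bond? The drawing joins no new pair of atoms. C4-N1 and N2-N3 are each drawn there as a triple bond.

All energies are electronic energies in the gas phase; reaction energies are differences between the separate, relaxed molecules of the two sides; the two levels differ in how the energy is computed, not in the structures: the geometries are those of B3LYP-D3(BJ)/def2-SVP. From M06-2X/def2-TZVP to ωB97M-V/def2-TZVP this step's reaction energy goes from 25.6 kcal/mol to 28.8 kcal/mol; the shift is +3.2 kcal/mol. For this class (274 counted steps), the shift has its median at +3.6 kcal/mol; +3.0 kcal/mol to +5.4 kcal/mol holds eight of ten; among those counted, this step lies inside that span. For a further step of this class, the reaction energy at ωB97M-V/def2-TZVP is estimated as the one at M06-2X/def2-TZVP plus 3.6 kcal/mol, give or take 1.8 kcal/mol (how far that span reaches from its median); what the margin covers is the shift's spread among the counted steps, not the error of either level. This step by the rule: 25.6 kcal/mol plus 3.6 kcal/mol comes to 29.2 kcal/mol; at ωB97M-V/def2-TZVP the calculation gives 28.8 kcal/mol, 0.4 kcal/mol away, inside the margin.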